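The forecaster thought that the substrate would be poorly stabilised, with a naked alkoxide sitting next to an ammonium centre. The reaction as drawn is `CC1=CC[C@H]([C@@H](C)CC[N@H+:5](Cc2ccco2)[C@@:10](C)(Oc2ccccc2)[O-:4])CC1.c1cc[nH:9][c:6](=[O:11])c1>>o1cccc1C[N:5]([C@:10](Oc1ccccc1)(C)[OH:4])CC[C@@H]([C@H]1CC=C(CC1)C)C.c1c[n:9][c:6](cc1)[OH:11]`. In kind, the step is a proton relay via 2-pyridone that turns a zwitterionic tetrahedral adduct into the neutral form. In the substrate, O4 and N5 are both bonded to C10, which also bears a methyl group and a phenoxy group. N5 carries the positive charge and holds H5, and O4 carries the negative charge. The pyridone is a six-membered ring that holds H9 on N9, with O11 double-bonded to C6. As drawn, O4-H9 and H5-O11 form, while N5-H5 and N9-H9 break. In the products both formal charges are gone, O4 bears the former H9, and O11 bears the former H5.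

The forecaster reasoned that removing the charge separation should release a large amount of energy. It reasoned that the alkoxide was a much stronger base than the deprotonated pyridone. H9 should then be drawn toward O4 with very little resistance. The forecaster judged H5 to be acidic. O11 should gain basicity as soon as N9 loses H9, and H5 should then move to O11 readily. What cost remained was thought to come from tightening the cyclic array around C10 and from giving up the amide character of the pyridone. At the transition state, H9 should be largely transferred to O4. The forecaster pictured H5 as mostly on N5, with the forming bond to O11 long.

Behind energies and structures stands OrbMol v2 (a neural network potential). Throughout, barriers start from the starting minimum, in gas-phase electronic energy, save where noted; at the reactant end the molecules lie together as a single complex. Turning to the height of the step, the computation yields a barrier of 3.8 kcal/mol. The blind guess of 3.0 kcal/mol for the barrier came out 0.8 kcal/mol too low. The barrier rests on a single starting conformer.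

The geometry comes next, beginning with the two bonds that break. For them the optimised structure has an N5-H5 length of 1.04 Å at the path's start and N9-H9 at 1.05 Å at the path's reactant end. How far has each stretched at the saddle point? N5-H5 at the saddle, 1.09 Å, is shorter than N9-H9, 1.34 Å. Bond orders give a second measure of the same picture. Wiberg bond orders were taken from GFN2-xTB. The breaking pair carries an N5-H5 bond order of 0.71 at the saddle point and an N9-H9 bond order of 0.37. Bonds between heavy atoms enter the picture as well. Around C10 and at the pyridone carbonyl, the calculation reports a C10-O4 bond order of 1.13, an N5-C10 bond order of 0.80 and an O11-C6 bond order of 1.39.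

Last come the two bonds that form, each read beside its value in the products. The new hydroxyl bond on O4 has O4-H9 of length 0.99 Å at the end of the path. The same bond shows an O4-H9 bond order of 0.50 at the saddle and O4-H9 at 1.16 Å at the saddle. The forecast of 1.18 Å for O4-H9 proved 0.02 Å too long. The other new bond, on O11, has H5-O11 measuring 1.00 Å at the product end. This bond shows an H5-O11 bond order of 0.18 at the transition state and H5-O11 at 1.51 Å at the saddle. The forecast of 1.45 Å for H5-O11 ended up 0.06 Å too short. The potential imitates ωB97M-V with def2-TZVPD. To agree with DFT on like steps, the energy of the saddle point was lowered by three tenths of a kcal/mol.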